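How does this nitrile oxide join this imine, and how high is the barrier for it?

Start with the reaction as drawn, and with the groups on its reacting atoms: `Cl[C:2]#[N+:9][O-:8].C/[N:6]=[CH:3]/CC(F)(F)F>>C[N:6]1[C:2](Cl)=[N:9][O:8][C@@H:3]1CC(F)(F)F`. As drawn, from left to right, this step is a 1,3-dipolar cycloaddition of a nitrile oxide to an imine.

Take the molecules one at a time. The nitrile oxide `[O-:8][N+:9]#[C:2]Cl` is a chain of four atoms: a chlorine on C2, C2 triple-bonded to N9, and N9 bonded to O8. N9 carries a formal positive charge and O8 a formal negative charge. C2 has the chlorine as its one substituent, and O8 is the other end of the chain.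

The imine `C/[N:6]=[CH:3]/CC(F)(F)F` has its double bond between N6 and C3. N6 bears a methyl group. C3 bears a hydrogen and a methylene group, and that methylene group carries a trifluoromethyl group. The trifluoromethyl group therefore stands one carbon away from the reacting atom C3.

Now lay the two molecules side by side. The ends of the nitrile oxide are C2 and O8, and the ends of the imine's double bond are N6 and C3. C2 pairs with N6, and O8 pairs with C3. So C2-N6 forms and O8-C3 forms. N6-C3 drops to a single bond. C2-N9, a triple bond in the nitrile oxide, is a double bond in the product.

The two new bonds close a ring of five atoms, and the formal charges are gone. C2 now bears chlorine, N6 and N9. C3 now bears O8, N6, its hydrogen and its side chain, and it is drawn as a stereocentre with one configuration.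

Geometries from B3LYP-D3(BJ)/def2-SVP; on them electronic energies in the gas phase, barriers from the separated molecules. At B3LYP-D3(BJ)/def2-SVP this step's barrier is 2.9 kcal/mol, at ωB97M-V/def2-TZVP 7.6 kcal/mol: a move by +4.7 kcal/mol. Its class, 50 steps computed alike, has a median of +4.3 kcal/mol for that change, with eight of ten from +3.3 kcal/mol to +5.4 kcal/mol: this step lies inside that span. A next step of this class computed alike: its barrier at B3LYP-D3(BJ)/def2-SVP plus the class's median, give or take 1.1 kcal/mol, is what to expect at ωB97M-V/def2-TZVP: it held in eight of ten or more of these steps. On this step itself 2.9 kcal/mol with the median added gives 7.2 kcal/mol, 0.4 kcal/mol from the 7.6 kcal/mol at ωB97M-V/def2-TZVP: within that allowance; taken as it is, the barrier at B3LYP-D3(BJ)/def2-SVP misses that at ωB97M-V/def2-TZVP by 4.7 kcal/mol; this step is itself among the 50 steps counted.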